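What would a forecaster think on seeing `C[O:3][C:4]1(O)C[O:7][CH2:2]1` beside `C[O:3][CH2:2][C@:4]1(O)C[O:7]1`? The forecaster pictured a single rearrangement in a tight cycle of four atoms. It reasoned that two carbon-oxygen bonds would be partly broken and two partly made in one transition state.

What do the drawn structures say? In the reactant C4 sits in a four-membered ring with C2 and O7, and it carries the methoxy oxygen O3 and a hydroxyl group. In the product C4 and O7 share a three-membered ring, and O3 sits on C2 outside that ring. Between the two pictures C4-O7 forms and C2-O3 forms. C4-O3 breaks and C2-O7 breaks. The four reacting atoms make a ring of four.

How high did the forecaster expect the barrier to be? The forecaster reasoned that positive character on C4 would be steadied by the lone pairs of the neighbouring oxygens. It thought that O3 would have to reach C2 from the side that O7 leaves, and it judged that alignment to be uncomfortable. The forecaster argued that overlap in so tight a cycle would be poor and that charge would have to separate without outside help. A high barrier was therefore expected.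

Where did the forecaster expect the transition state to lie? The forecaster assumed that the step would cost some energy. It concluded that the transition state should be central. The breaking C2-O7 bond was expected to be stretched, and the forming C4-O7 contact was expected to be somewhat shorter than it.

What geometry does the calculation give? The saddle point shows 2.10 Å for C4-O7 and 1.91 Å for C2-O3 and 1.73 Å for C4-O3 and 2.29 Å for C2-O7 at the transition state. On the two bonds of O7 and its partner across the ring: C2-O7 at the transition state, 2.29 Å, is longer than C4-O3, 1.73 Å.

How far has each bond changed? A word on terms: by bond order is meant the Wiberg bond order in the IAO basis, by charge the IAO charge, at B3LYP-D3(BJ)/def2-SVP on the data set's geometries. At O7, C2-O7 stands at 67% of its change in bond order at the transition state, and C4-O7 stands at 13% of its change in bond order. At O3, C4-O3 stands at 47% of its change in bond order, and C2-O3 stands at 43% of its change in bond order. For the four bonds as a set, the four forming and breaking bonds have made 43% of their change in bond order on average. The calculation also gives a synchronicity of 0.77 at the transition state.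

Where does the charge sit? The calculation gives O7 with a charge of -0.61 e at the transition state and C4 with a charge of 0.38 e.

What about the energies? As a convention, what follows is electronic energy at B3LYP-D3/TZVP in the gas phase wherever nothing else is named, with each barrier counted from the reactant as the data set optimised it on its own. The RGD1 data set reports no path followed from this saddle point at a DFT level; it assigned the saddle point to this reaction with a trained classifier; the energies, at B3LYP-D3/TZVP, are the set's own, and the bond orders and charges are ours, at B3LYP-D3(BJ)/def2-SVP on the set's geometries. For the forward direction the calculation gives a 71.0 kcal/mol barrier in electronic energy at B3LYP-D3/TZVP in the gas phase (above the reactant as the data set optimised it on its own). Between the two sides it gives a -0.1 kcal/mol reaction energy in electronic energy at B3LYP-D3/TZVP in the gas phase (between the molecules of the two sides, each as the data set optimised it on its own). For the way back it gives a 71.1 kcal/mol reverse barrier in electronic energy at B3LYP-D3/TZVP in the gas phase (above the product as the data set optimised it on its own).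

What became of each item? On the barrier: the blind forecast of 46.0 kcal/mol for the barrier in electronic energy at B3LYP-D3/TZVP in the gas phase (above the reactant as the data set optimised it on its own) lies 25.0 kcal/mol under the calculated value. On the position of the saddle point: the blind forecast that the transition state would be central holds: the saddle point is central. On the forming bond at O7: the blind forecast of 1.95 Å for C4-O7 at the transition state is 0.15 Å shorter than the calculated value and counts as a hit. On the breaking bond at O7: the forecast of 2.05 Å for C2-O7 is 0.24 Å shorter than the calculated value.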